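Notes to self, groups at the reacting atoms, straight off the drawing: `COC(=O)[N-:6]/[N+:9](C)=[N:3]/C.CC(=O)[C:2]#[CH:8]>>COC(=O)[N:6]1[N:9](C)[N:3](C)[CH:8]=[C:2]1C(C)=O`

As drawn, from left to right, this step is a 1,3-dipolar cycloaddition of an azimine to an alkyne.

The left side has two molecules. The azimine is a chain of three nitrogens, each with one carbon substituent. N6, at one end, carries the formal negative charge and the methoxycarbonyl group, so an ester group stands directly on that nitrogen. N9, in the middle, carries the formal positive charge and a methyl group. N3, at the other end, carries a methyl group and is double-bonded to N9. The alkyne is a terminal one: C8 carries a hydrogen, and C2 carries the acetyl group, with the carbonyl carbon attached directly to the triple bond.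

The right side is one neutral molecule with a five-membered ring made of three nitrogens and two carbons. Two bonds form. N3-C8 joins the methyl-bearing end of the nitrogen chain to the alkyne carbon that has the hydrogen. N6-C2 joins the ester-bearing end to the alkyne carbon that has the acetyl group. The ester group and the acetyl group now stand on neighbouring ring atoms. N3-N9 drops to a single bond. C8-C2, a triple bond on the left, is drawn as a double bond on the right. The formal charges on N6 and N9 are gone.

Throughout this class two molecules become one; everything here is at B3LYP-D3(BJ)/def2-SVP in the gas phase, the geometries and harmonic frequencies too; for both reaction energies the reactant side's energy is taken off the product side's: a difference between the separate, relaxed molecules of the two sides. The correction of this step is +4.3 kcal/mol: its reaction energy is -71.3 kcal/mol in electronic energy and -67.0 kcal/mol with zero-point energy. The correction is a change in zero-point energy, the energy that every vibration keeps even at absolute zero: one molecule made from two has more vibrations than the two had together. Whatever the class, over 22,029 computed steps in which two molecules become one, the largest with 28 non-hydrogen atoms, the middle one of the corrections is +4.5 kcal/mol; four in five stay between +3.4 kcal/mol and +5.6 kcal/mol; where no class is known, add 4.5 kcal/mol to the electronic reaction energy and keep a margin of 1.1 kcal/mol. That margin comes from the classes counted, most of them cycloadditions, and holds less often outside them. Among 413 counted steps of this class the median correction is +4.1 kcal/mol; +3.6 kcal/mol to +4.5 kcal/mol holds four in five; this step's own correction lies inside that range. The finer rule puts the reaction energy with zero-point energy of a further step of the class at its electronic reaction energy plus 4.1 kcal/mol, margin 0.5 kcal/mol, that range's farthest reach from its median; the margins told here describe the correction's spread, not the reaction energy's accuracy. Here the rule by the count of molecules yields -66.8 kcal/mol and the calculation -67.0 kcal/mol: a gap of 0.2 kcal/mol, inside that rule's margin of 1.1 kcal/mol. The class's rule on this step: -71.3 kcal/mol plus 4.1 kcal/mol gives -67.2 kcal/mol, 0.2 kcal/mol from the computed -67.0 kcal/mol, inside the class's margin of 0.5 kcal/mol; here the two rules come equally near. On the same geometries the more reliable ωB97M-V/def2-TZVP gives this step an electronic reaction energy of -68.0 kcal/mol.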